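How hard is it for the silicon in this ester to move from carbon to oxygen, and how close did a forecast made from the drawing alone come?

Start with what the forecaster had in front of it. It could see the structures and the bonds that change. It could not see a single energy, length or bond order from the calculation. Look at the same drawing: `CC(C)O[C:4](=[O:6])[CH2:3][Si:2](C)(C)C>>CC(C)O[C:4]([O:6][Si:2](C)(C)C)=[CH2:3]`.

The step drawn here, read from left to right, is a 1,3-shift of a silyl group from carbon to oxygen.

Read the left side slowly. Si2 bears three methyl groups and is bonded to C3. C3 is a methylene carbon bonded to C4, and C4 is the ester carbon, carrying the double-bonded O6 and the oxygen of the isopropyl group. On the right side, Si2 stands on O6 and C3 has become a methylene end. Si2-O6 forms and Si2-C3 breaks. In the drawing, C3-C4 rises to a double bond and C4-O6 drops to a single bond.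

From there the forecaster built its picture. It pictured silicon partly bonded to C3 and O6 at once at the top of the path. The forecaster reasoned that the step would have to pay for partly breaking a strong silicon-carbon bond. It thought that the ability of silicon to expand its coordination would ease that cost, and that the affinity of silicon for oxygen would ease it as well. The forecaster judged that the barrier would come from weighing these against each other. It assumed that the bond lost and the bond gained would be of comparable strength, which is mistaken, as a silicon-oxygen bond is normally much stronger than a silicon-carbon bond. It also assumed that the step would be close to thermoneutral. The forecaster concluded that the transition state should be nearly symmetric in its bonding. Si2-C3 should be stretched past a normal single bond, and Si2-O6 should be slightly longer than a finished silicon-oxygen bond. The forecaster expected a central transition state.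

Now we can put that beside the calculation, one item at a time, and energies come up straight away. One convention covers them: unless something else is named, an energy here is a free energy (harmonic, 1 atm) at ωB97X-D/def2-SVP on geometries from B3LYP-D3(BJ)/def2-SVP in the gas phase, and a barrier is counted from the reactant at its lowest located minimum.

For the step from end to end, the calculation has a reaction energy in free energy (harmonic, 1 atm) between the separate, relaxed molecules of the two sides at ωB97X-D/def2-SVP//B3LYP-D3(BJ)/def2-SVP in the gas phase that comes to 7.4 kcal/mol.

The climb to the saddle point comes out as a 41.4 kcal/mol barrier in free energy (harmonic, 1 atm) above the reactant at its lowest located minimum at ωB97X-D/def2-SVP//B3LYP-D3(BJ)/def2-SVP in the gas phase.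

The blind forecast of 31.0 kcal/mol for the barrier in free energy (harmonic, 1 atm) above the reactant at its lowest located minimum at ωB97X-D/def2-SVP//B3LYP-D3(BJ)/def2-SVP in the gas phase lies 10.4 kcal/mol under the calculated value.

Next, what does the structure at the top look like? The optimised saddle point has a single imaginary frequency of 383i cm-1. Si2-C3 makes up 74% of the stretching of the two forming and breaking bonds in the imaginary mode, and Si2-O6 makes up 26% of the stretching of the two forming and breaking bonds in the imaginary mode.

Take the bond that is being given up. The reactant side of the path starts from Si2-C3 measuring 1.92 Å at the reactant end of the path, and the saddle point has Si2-C3 measuring 2.34 Å at the transition state.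

The forecast of 2.25 Å for Si2-C3 is 0.09 Å shorter than the calculated value and counts as a hit.

Now go over to the oxygen side. The path finishes with Si2-O6 measuring 1.71 Å at the product end of the path, and the saddle point has Si2-O6 measuring 1.96 Å at the transition state.

The forecast of 2.05 Å for Si2-O6 is 0.09 Å longer than the calculated value and counts as a hit.

Now for the electrons, with a word on the terms: the charges are IAO charges and the bond orders are of Wiberg's kind, in the IAO basis, at B3LYP-D3(BJ)/def2-SVP.

Look at silicon and oxygen across the reactant and the saddle point. Si2 goes from 1.13 e on Si2 at the reactant end of the path to 1.21 e on Si2 at the transition state. O6 goes from -0.48 e on O6 at the reactant end of the path to -0.55 e on O6 at the transition state.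

Stay at the saddle point for the four bonds of the ring of atoms you have been following. The two bonds at silicon show an Si2-O6 bond order of 0.42 and an Si2-C3 bond order of 0.36. The two bonds of the ester framework show a C3-C4 bond order of 1.32 and a C4-O6 bond order of 1.29.

That leaves the shape of the whole change. In the calculation, along the path the bonds change in one stage. Si2-O6 stands at 56% of its change in bond order at the transition state, and Si2-C3 stands at 57% of its change in bond order. Put as one figure, the two forming and breaking bonds have made 57% of their change in bond order on average.

The blind forecast that the transition state would be central holds: the saddle point is central.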